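`CC(C)(C1OCCO1)[CH:1]=[O+:7][BH3-:9]`

Carbon C1 carries one hydrogen and a quaternary carbon with two methyl groups and a five-membered ring holding two oxygens. Oxygen O7 on C1 bears boron B9, and B9 carries H9 and two further hydrogens. As drawn, O7 has a formal positive charge and B9 a formal negative one. The reaction under discussion is `CC(C)(C1OCCO1)[CH:1]=[O+:7][BH3-:9]>>CC(C)(C1OCCO1)[CH2:1][O:7][BH2:9]`. The step drawn here, read from left to right, is a hydride shift from boron to carbon in the Lewis adduct of a borane and a carbonyl compound. H9-C1 forms, B9-H9 breaks and C1-O7 drops to a single bond, and the product as drawn has neither formal charge.

The forecaster reasoned that the positive charge on O7 should pull electron density out of C1-O7 and leave C1 strongly electrophilic. It expected the quaternary carbon on C1 to make that centre somewhat less electrophilic and to hinder the approach to C1, so the barrier should be a little higher than for the smallest aldehyde adduct. The forecaster judged that the short transfer from an anionic boron should still keep the barrier low. For the reaction energy, the forecaster reasoned that strong new bonds should make the step steep. It thought boron-oxygen bonds very strong, and it expected the loss of the adduct's charge separation to help carry the step downhill.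

The structures leave open how the height of the barrier is to be stated. To fix the terms, here the level is ωB97M-V/def2-TZVP//B3LYP-D3(BJ)/def2-SVP in the gas phase, energies are told in electronic energy and a barrier is measured from the reactant at its lowest located minimum, save where something else is named. For this step the calculation finds a barrier that comes to 14.0 kcal/mol above the reactant at its lowest located minimum, in electronic energy at ωB97M-V/def2-TZVP//B3LYP-D3(BJ)/def2-SVP in the gas phase. The blind forecast of 10.0 kcal/mol for the barrier in electronic energy above the reactant at its lowest located minimum at ωB97M-V/def2-TZVP//B3LYP-D3(BJ)/def2-SVP in the gas phase turned out 4.0 kcal/mol too low.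

Zero-point energy is the next term, and with it the step has a barrier that comes to 13.2 kcal/mol above the reactant at its lowest located minimum, in electronic energy with zero-point energy at ωB97M-V/def2-TZVP//B3LYP-D3(BJ)/def2-SVP in the gas phase. Enthalpy brings a barrier that comes to 12.9 kcal/mol above the reactant at its lowest located minimum, in enthalpy at ωB97M-V/def2-TZVP//B3LYP-D3(BJ)/def2-SVP in the gas phase. The free energy gives a barrier that comes to 13.6 kcal/mol above the reactant at its lowest located minimum, in free energy (harmonic, 1 atm) at ωB97M-V/def2-TZVP//B3LYP-D3(BJ)/def2-SVP in the gas phase. Changing the standard state gives a barrier that comes to 13.6 kcal/mol above the reactant at its lowest located minimum, in free energy (harmonic, 1 M) at ωB97M-V/def2-TZVP//B3LYP-D3(BJ)/def2-SVP in the gas phase. The treatment of low modes after Grimme places each vibration's entropy between that of a harmonic oscillator and that of a free rotor, the closer to the rotor the softer the vibration, while zero-point energy and enthalpy stay harmonic. With that treatment the step shows a barrier that comes to 13.5 kcal/mol above the reactant at its lowest located minimum, in free energy (low modes after Grimme, 1 atm) at ωB97M-V/def2-TZVP//B3LYP-D3(BJ)/def2-SVP in the gas phase. At the other standard state the same treatment gives a barrier that comes to 13.5 kcal/mol above the reactant at its lowest located minimum, in free energy (low modes after Grimme, 1 M) at ωB97M-V/def2-TZVP//B3LYP-D3(BJ)/def2-SVP in the gas phase.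

The minimum that the path itself reaches at its reactant end is a second starting point for the count. Counted from it, the step has a barrier that comes to 13.3 kcal/mol above the minimum at the reactant end of the path, in electronic energy at ωB97M-V/def2-TZVP//B3LYP-D3(BJ)/def2-SVP in the gas phase.

What remains is where the step leads. The path closes with a reaction energy that comes to -38.3 kcal/mol between the minima at the two ends of the path, in electronic energy at ωB97M-V/def2-TZVP//B3LYP-D3(BJ)/def2-SVP in the gas phase. The calculation also holds a reaction energy that comes to -37.6 kcal/mol between the minima at the two ends of the path, in electronic energy at B3LYP-D3(BJ)/def2-SVP in the gas phase. The step further shows a reaction energy that comes to -38.1 kcal/mol between the reactant and the product, each at its lowest located minimum, in electronic energy at ωB97M-V/def2-TZVP//B3LYP-D3(BJ)/def2-SVP in the gas phase. The blind forecast of -33.0 kcal/mol for the reaction energy in electronic energy between the reactant and the product, each at its lowest located minimum at ωB97M-V/def2-TZVP//B3LYP-D3(BJ)/def2-SVP in the gas phase turned out 5.1 kcal/mol too high.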